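Look at the two reactants before anything else. One is `CCO`, and in `O[CH2:9][CH3:7]` you see that C9 carries the hydroxyl group and the hydrogen H9, while its neighbour C7 is the methyl carbon that holds H7. The other is `CC=C=N`, labelled `CC=[C:3]=[NH:5]`: C3 sits between a carbon-carbon double bond and a double bond to N5, and N5 bears one hydrogen of its own.

Which bonds have to change? Compare with the products `[CH2:7]=[CH:9]O` and `C/C=[CH:3]/[NH2:5]`. C9-H9 breaks and C7-H7 breaks. C3-H9 forms and N5-H7 forms. C9-C7 rises to a double bond, and C3-N5 drops to a single bond. At the saddle point the reacting atoms form a ring of six.

What would you say from the drawing alone? The forecaster reasoned that the lone pairs of the hydroxyl oxygen push electron density into the bond from C9 to H9, so that H9 should leave like a hydride toward C3. It thought that C3 was the carbon of its molecule poorest in electrons. The forecaster judged the methyl hydrogen H7 to be neither acidic nor hydridic, so its transfer would have to lean on the basicity of N5 and on the growing double bond. It therefore expected C3-H9 to be further along than C7-H7 at the saddle point, with C7-H7 stretched but comparatively intact. For the barrier the forecaster argued that both donor bonds are strong and unactivated (a mistake for C9-H9, which is activated by the hydroxyl oxygen on its carbon) and that an enol should be poorer in stability than the alcohol, so the barrier should be high.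

The RGD1 data set reports no path followed from this saddle point at a DFT level; it assigned the saddle point to this reaction with a trained classifier. The saddle point and the energies are the set's: electronic energies at B3LYP-D3/TZVP in the gas phase, each side as the set optimised it, each molecule on its own. Ours, at B3LYP-D3(BJ)/def2-SVP on the set's geometries, are the bond orders (Wiberg, IAO basis) and the IAO charges.

How long are the four bonds to hydrogen in that ring? The optimised saddle point has C3-H9 at 1.24 Å and N5-H7 at 1.50 Å and C9-H9 at 1.50 Å and C7-H7 at 1.24 Å at the transition state. Take the new bond at C3: the forecast of 1.40 Å for C3-H9 came out 0.16 Å too long. For the methyl hydrogen, the forecast of 1.35 Å for C7-H7 came out 0.11 Å too long, which counts as a hit.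

How far has each bond come? On the H9 side, C9-H9 has made 63% of its change in bond order, and at the transition state, C9-H9 and C3-H9 are about equally far along. On the H7 side, C7-H7 has made 36% of its change in bond order at the transition state, and N5-H7 has made 34% of its change in bond order. The forecast that C3-H9 would be further along than C7-H7 at the transition state holds: at the transition state, C3-H9 is further along than C7-H7; by the shares of their change, 62% for C3-H9 and 36% for C7-H7. Where does the whole picture stand? On average the four forming and breaking bonds stand at 49% of their change in bond order, and this is a central transition state.

Now, how high is it? The calculation finds a 45.9 kcal/mol barrier above the separate reactants. The blind forecast of 48.0 kcal/mol for the barrier came out 2.1 kcal/mol too high. Setting the two sides against each other yields a -3.8 kcal/mol reaction energy. And the way back has a reverse barrier above the separate products that comes to 49.8 kcal/mol.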